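The bonds to be made and broken carry their atom labels in `C[N-:6][N+:8]#[C:9]c1c(F)c(F)c(F)c(F)c1F.C1C[C:4](=[O:3])C1>>C[N:6]1[N:8]=[C:9](c2c(F)c(F)c(F)c(F)c2F)[O:3][C:4]12CCC2`. As drawn, from left to right, this step is a 1,3-dipolar cycloaddition of a nitrile imine to a carbonyl group. Two bonds form: C9-O3 and N6-C4. O3-C4, the carbonyl bond of the ketone, drops to a single bond, and C9-N8, drawn triple in the reactant, stands double in the product. One reactant is built on a chain of three atoms, N6, N8 and C9. N6 carries a methyl group and a formal negative charge. N8, formally positive, stands between N6 and C9. C9 bears a pentafluorophenyl group, with fluorine on all five free positions of that benzene ring. The other reactant is cyclobutanone, a four-membered carbocycle in which the carbonyl carbon C4 carries the oxygen O3 and is joined to two methylene groups of the ring. Of the two carbonyl atoms, O3 bonds to C9 and C4 bonds to N6. In the product, N6, N8, C9, O3 and C4 make up a ring of five atoms. C4 is the one atom that this ring shares with the four-membered ring, a spiro centre bearing O3, N6 and the two ring methylene groups. Neither nitrogen bears a formal charge in the product. Barriers are told in electronic energy, at B3LYP-D3(BJ)/def2-SVP; no structure was relaxed in a solvent model: each such model acts on the gas-phase geometries as they are; as its zero a barrier has the separated molecules. For this step the calculation gives a barrier of 4.9 kcal/mol in the gas phase and of 6.8 kcal/mol in a conductor-like polarizable continuum model of toluene; the shift with the change of medium is +1.9 kcal/mol. Taking the 54 counted steps of the class together, the median shift of the barrier is +1.6 kcal/mol; eight of ten lie between +1.0 kcal/mol and +2.1 kcal/mol; this step belongs to those counted and lies within that span. Where a further step of this class comes in, the estimate of the barrier in the conductor-like model of toluene is the value in the gas phase plus 1.6 kcal/mol, in most cases within 0.6 kcal/mol, the farthest that the span runs from its median; the margin is on the shift alone, not on how true the continuum model is. This step's barrier by the rule is 4.9 kcal/mol plus 1.6 kcal/mol, which is 6.5 kcal/mol; the barrier computed in the conductor-like model of toluene is 6.8 kcal/mol, so that 0.3 kcal/mol lies between the two, inside the margin; with nothing added the gap would be 1.9 kcal/mol.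

How often such an estimate holds was counted on some computed cases of the class; for further cases it may hold less often.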